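`C[N+:7]([C-:1](c1ccccc1F)[CH:2]=[CH2:5])=[CH2:3]>>C[N:7]1[C:1](c2ccccc2F)=[CH:2][CH2:5][CH2:3]1`

`CC(C)(C)[C-:1]([CH:2]=[CH2:5])[N+:7](C)=[CH2:3]>>CC(C)(C)[C:1]1=[CH:2][CH2:5][CH2:3][N:7]1C`

Each of the two reactions drawn here, read from left to right, is a 1,5-electrocyclisation of a C-vinyl azomethine ylide.

Both reactions share one skeleton and one set of bond changes. Each reactant is an open chain in which N7 carries a methyl group and a formal positive charge. N7 is double-bonded to the methylene carbon C3 and single-bonded to C1, which has the formal negative charge and also bears a vinyl group made up of C2 and C5. In each reaction C3-C5 forms and no bond breaks. N7-C3 drops to a single bond, C2-C5 drops to a single bond, and C1-C2 rises to a double bond. The one group that differs stands on C1. The 2-fluorophenyl member has there a phenyl ring with fluorine on the ring carbon next to the point of attachment; the tert-butyl member has a carbon bearing three methyl groups. C1 is neither end of the new bond: it lies two bonds from C3 and two bonds from C5, and it is one end of C1-C2. Each product is a neutral ring of five atoms, one of them nitrogen. In both products the methyl group stands on N7, and the varied group stands on C1, which is joined to N7 and double-bonded to C2.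

No structure is optimised anew in the solvent model: the geometries are the gas-phase ones; no lower barrier is named where the two lie within 1.0 kcal/mol; either member's barrier starts from the reactant at its lowest located minimum; the barriers are given in electronic energy, all of them at B3LYP-D3(BJ)/def2-SVP.

In the gas phase the barrier is 12.0 kcal/mol for the 2-fluorophenyl member and 6.3 kcal/mol for the tert-butyl member; the tert-butyl member's is the lower by 5.7 kcal/mol.

For the 2-fluorophenyl member the barrier in a conductor-like polarizable continuum model of acetonitrile is 11.8 kcal/mol, for the tert-butyl member it is 5.2 kcal/mol; between the two lies a gap of 6.6 kcal/mol, the tert-butyl member being the lower.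

Going from the gas phase to the conductor-like model of acetonitrile, the barrier of the 2-fluorophenyl member moves by -0.2 kcal/mol, that of the tert-butyl member by -1.1 kcal/mol; the tert-butyl member's barrier less the 2-fluorophenyl member's makes a gap of -5.7 kcal/mol before the change and of -6.6 kcal/mol after, a move of 0.9 kcal/mol.

With 123 pairs of 79 reactions of this class counted, a single barrier moves by a median of 0.3 kcal/mol, the gap of a pair by a median of 0.2 kcal/mol, signs left aside; eight of ten gaps stay within 1.0 kcal/mol; among the 61 pairs with a called gap in the gas phase the order is the same in the conductor-like model of acetonitrile for 44, the other way round for none and too close to call for 17; the count takes in this pair too.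

For a further pair of this class, carry the gap over from the gas phase to the conductor-like model of acetonitrile unchanged and allow 1.0 kcal/mol, which covers eight cases of ten; against a gap's 0.2 kcal/mol, a barrier's own median move is 0.3 kcal/mol: more, but not twice as much; these numbers leave aside how near the continuum model comes to the truth.

For this pair the gap's move is 0.9 kcal/mol: within the 1.0 kcal/mol that covers eight cases of ten; and the order stands: the lower barrier is the tert-butyl member's in the gas phase and in the conductor-like model of acetonitrile.

How often such an estimate holds was counted on some computed cases of the class; for further cases it may hold less often.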